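`COC(OC)[C@H:5]1[C:8](=O)[CH:1]=[C:6]1C(F)(F)F`

The reactant is a cyclobutenone: a four-membered carbocycle that holds a ketone carbonyl and a carbon-carbon double bond. Its ring carbon C5 carries a hydrogen and a dimethoxymethyl group, and it is a stereocentre as drawn. Next to C5 on one side stands the carbonyl carbon C8; next to it on the other stands C6, which carries the trifluoromethyl group. C6 is doubly bonded to C1, the ring carbon with a hydrogen, and C1 is singly bonded to C8. The acetal carbon with its two methoxy groups lies outside the ring and keeps all its bonds in the step, and the three fluorines stay on their carbon. The step as drawn is `COC(OC)[C@H:5]1[C:8](=O)[CH:1]=[C:6]1C(F)(F)F>>COC(OC)/[CH:5]=[C:6](/C(F)(F)F)[CH:1]=[C:8]=O`. Reading the two sides against each other, one bond breaks: C8-C5, the ring bond between the carbonyl carbon and the carbon with the dimethoxymethyl group. The product has no ring; it is an open chain. C8 keeps its oxygen, and C8-C1 rises to a double bond, so C8 ends as the ketene carbon, doubly bonded to both C1 and oxygen. C6-C5 rises to a double bond, and C1-C6 drops to a single bond. C5 and C6 are now the two alkene carbons, C6 still carries the trifluoromethyl group, and C1 links this alkene to the ketene. C5 is no longer a stereocentre: it is an alkene carbon that bears its hydrogen and the dimethoxymethyl group. The formula is the same on both sides, so the step is an isomerisation of one molecule, and the question is how high the saddle point between these two structures stands.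

Each number in a solvent rests on single points at the gas-phase geometries, in electronic energy at B3LYP-D3(BJ)/def2-SVP, and is set against the gas phase; the barrier is counted from the minimum at the reactant end of the path; up to 0.5 kcal/mol counts as about the same. For this ring opening, the calculation gives a barrier of 27.4 kcal/mol in the gas phase. The conductor-like model raises the barrier by 1.3 kcal/mol in acetonitrile and raises it by 0.8 kcal/mol in toluene. SMD raises the barrier by 1.7 kcal/mol in acetonitrile and raises it by 1.1 kcal/mol in toluene. The conductor-like model and SMD lie within 0.5 kcal/mol of each other in the barrier, for each solvent. By charge is meant the IAO charge. The labelled atoms are C1, C5, C6 and C8, the carbons of the ring in the reactant as drawn; at them C8-C5 breaks, C8-C1 rises to a double bond, C6-C5 rises to a double bond and C1-C6 drops to a single bond. The labelled atoms bear 0.17 e more charge, whatever its sign, at the transition state than at the reactant end of the path. In every 100 steps computed alike whose labelled atoms bear over 0.10 e more charge, signs aside, at the transition state, acetonitrile in the conductor-like model lowers the barrier in 64, raises it in 15 and leaves it about the same in 21: this step belongs to the 15 with the higher barrier; in SMD acetonitrile raises this step's barrier.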